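`C[C:4](C)=[C:2]=O.C[C:5]#[C:7]Br`

Two methyl groups sit on C4 of the ketene `C[C:4](C)=[C:2]=O`, and C2, next to it, carries the oxygen atom. In the alkyne `C[C:5]#[C:7]Br`, a methyl group sits on C5 and a bromine atom on C7. The reaction as drawn is `C[C:4](C)=[C:2]=O.C[C:5]#[C:7]Br>>C[C:4]1(C)[C:2](=O)[C:7](Br)=[C:5]1C`. The step drawn here, read from left to right, is a [2+2] cycloaddition of a ketene with an alkyne to a cyclobutenone.

Which atoms of the two molecules become joined? Two bonds form between them. C4-C5 forms, linking the ketene carbon that carries the two methyl groups to the alkyne carbon that carries the methyl group. C2-C7 forms, linking the ketene carbon that carries the oxygen atom to the alkyne carbon that carries the bromine atom.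

What becomes of the bonds that join these atoms in the reactants? C4-C2, a double bond in the ketene, drops to a single bond. C7-C5, a triple bond in the alkyne, is a double bond in the product. As drawn, no bond breaks in this step.

What stays as it was? The double bond from C2 to the oxygen atom stands on both sides of the arrow. Each methyl group and the bromine atom also remain on the carbons that carry them in the reactants.

What is new in the product? The molecule `C[C:5]1=[C:7](Br)[C:2](=O)[C:4]1(C)C` contains a four-membered carbon ring. C2 is now a ring carbonyl carbon, C4 a ring carbon with two methyl groups, and C5 and C7 are the doubly bonded ring carbons, with a methyl group on C5 and a bromine atom on C7.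

The geometries come from B3LYP-D3(BJ)/def2-SVP; the barriers, electronic energies in the gas phase, count from the separated molecules. This step's barrier is 19.3 kcal/mol at B3LYP-D3(BJ)/def2-SVP and 20.9 kcal/mol at B3LYP-D3(BJ)/def2-TZVP: it moves by +1.6 kcal/mol. The 70 steps of its class computed alike show +2.9 kcal/mol in the median for that change, eight of ten between +2.0 kcal/mol and +3.8 kcal/mol: this step lies under the lower end of that span. The barrier at B3LYP-D3(BJ)/def2-SVP with the class's median added came within 0.9 kcal/mol of the barrier at B3LYP-D3(BJ)/def2-TZVP in eight of ten or more of these steps: allow for as much on a next step of the class. This step's own sum, 22.2 kcal/mol, misses its barrier at B3LYP-D3(BJ)/def2-TZVP by 1.3 kcal/mol: more than the allowance; without the median added the miss is 1.6 kcal/mol; this step is itself among the 70 steps counted.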